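A first thought on seeing the structures would go to which atoms can meet. The step as drawn is `CC(C)[N:8]=[N+:3]=[N-:6].C[C:2](C)=[CH:1][N+](=O)[O-]>>CC(C)[N:8]1[N:3]=[N:6][C@H:1]([N+](=O)[O-])[C:2]1(C)C`. As drawn, from left to right, this step is a 1,3-dipolar cycloaddition of an azide to an alkene. Here partner A is `CC(C)[N:8]=[N+:3]=[N-:6]`, which bears N3, N6 and N8, and partner B is `C[C:2](C)=[CH:1][N+](=O)[O-]`, which bears C1 and C2. N3 stands in the middle of the azide chain, with N8 bearing the isopropyl group at one end and N6 bare at the other. C1 carries the nitro group and one hydrogen, and C2 carries two methyl groups. Two bonds form, N8-C2 and N6-C1, and both C2-C1 and N3-N8 drop to single bonds. In the product N8 is bonded to C2, N6 is bonded to C1, and N3 is joined to both N8 and N6. The product holds a five-membered ring.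

The forecaster reasoned that azide additions to unactivated alkenes would be sluggish. It reasoned that the nitro group would lower the empty orbital of the alkene and bring the barrier down. The forecaster expected the two methyl groups on C2 to offset part of that gain. For the lengths, the forecaster expected N6-C1 to be the shorter forming bond. The forecaster mistook N6 for the nucleophilic end of the azide and C1 for the electrophilic carbon of the alkene, roles that belong to N8 and C2, and argued that attraction between N6 and C1 would pull that bond in. The forecaster expected N8-C2 to stay longer, since the methyl groups would hinder it and, on the same mistaken premise, C2 would be an electronic mismatch, though N8 and C2 are in fact the matched pair. The forecaster judged that the bond formation at N6-C1 would mark the transition state as central.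

Now to the computed path. The path runs in one stage, and the transition state has a single imaginary frequency of 387i cm-1. Where do the two new bonds stand there? At the methyl-bearing carbon the optimised structure has N8-C2 at 2.07 Å at the transition state. The forecast of 2.42 Å for N8-C2 came out 0.35 Å too long. At the nitro-bearing carbon the same structure has N6-C1 at 2.17 Å. The forecast of 2.10 Å for N6-C1 came out 0.07 Å too short, which counts as a hit. Which bonds carry the imaginary mode? Of the stretching of the two forming bonds in the imaginary mode, N8-C2 makes up 40%. For comparison, the product has N8-C2 at 1.48 Å at the product end of the path and N6-C1 at 1.46 Å.

How far have these bonds come, and what of the bonds that give way? By bond order is meant the Wiberg bond order in the IAO basis, by charge the IAO charge, at B3LYP-D3(BJ)/def2-SVP. The transition state shows an N8-C2 bond order of 0.38 at the transition state and an N6-C1 bond order of 0.34. Inside the partners it shows a C2-C1 bond order of 1.40 and an N3-N6 bond order of 2.11. N8-C2 has made 40% of its change in bond order, and N6-C1 has made 33% of its change in bond order. The two forming bonds have made 37% of their change in bond order on average, beside a synchronicity of 0.91 at the transition state. The blind forecast that the transition state would be central does not hold: this is an early transition state.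

What remains is the energy of the step. The level is ωB97M-V/def2-TZVP//B3LYP-D3(BJ)/def2-SVP in the gas phase, the energies are given in electronic energy and a barrier is counted from the separated molecules, unless something else is named. Over the whole step the calculation gives a -28.6 kcal/mol reaction energy at ωB97M-V/def2-TZVP//B3LYP-D3(BJ)/def2-SVP in the gas phase, in electronic energy, between the separate, relaxed molecules of the two sides. The climb to the transition state can be taken apart into distortion and interaction. The 21.2 kcal/mol of electronic energy to distort partner A, the 13.0 kcal/mol of electronic energy to distort partner B and the electronic interaction energy of -21.8 kcal/mol between them add up to the barrier of 12.4 kcal/mol in electronic energy above the separated molecules at B3LYP-D3(BJ)/def2-SVP in the gas phase. The electronic distortion energy of partner B at B3LYP-D3(BJ)/def2-SVP in the gas phase, 13.0 kcal/mol, is smaller than that of partner A, 21.2 kcal/mol. For the climb itself the computed result is a barrier of 17.8 kcal/mol at ωB97M-V/def2-TZVP//B3LYP-D3(BJ)/def2-SVP in the gas phase, in electronic energy, above the separated molecules. The blind forecast of 20.0 kcal/mol for the barrier in electronic energy above the separated molecules at ωB97M-V/def2-TZVP//B3LYP-D3(BJ)/def2-SVP in the gas phase came out 2.2 kcal/mol too high.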